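`C1COC([c:6]2[n:11][n:8][cH:10][n:5][n:4]2)O1.[CH:1]#[CH:9]>>C1COC([C@:6]23[N:11]=[N:8][C@H:10]([N:5]=[N:4]2)[CH:1]=[CH:9]3)O1`

`C1COC([c:6]2[n:11][n:8][cH:10][n:5][n:4]2)O1.C[C:9]#[CH:1]>>C[C:9]1=[CH:1][C@@H:10]2[N:8]=[N:11][C@@:6]1(C1OCCO1)[N:4]=[N:5]2`

Taken from left to right as drawn, each of the two reactions is a Diels-Alder reaction of an azine with an alkyne.

One change separates the two drawings: the hydrogen member carries a hydrogen on C9 of the alkyne, and the methyl member carries a methyl group there. Left-hand side, both members: two separate molecules. One is the six-membered azine ring, running C6, N11, N8, C10, N5, N4, with a hydrogen on C10 and a dioxolane ring attached to C6 through the carbon between its two oxygens. The other is the alkyne, C1 triple-bonded to C9. Right-hand side, both members: one molecule, a bicycle with C6 and C10 as bridgeheads, linked by three two-atom bridges, N5-N4, N8-N11 and C1-C9. New on the right are C10-C1 and C6-C9, so two bonds form; no bond is gone outright. Inside the old ring, C10-N5, C10-N8, N4-C6 and N11-C6 drop to single bonds, while N5-N4 and N8-N11 rise to double bonds. C1-C9 goes from triple to double. The methyl group sits directly on C9, an atom whose bonds change, on both sides: on the left on the alkyne carbon, on the right on the ring carbon bonded to C6, which bears the dioxolane ring.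

Neither the level nor the medium changes: each number is a reaction energy at B3LYP-D3(BJ)/def2-SVP in the gas phase; the same structures, optimised at B3LYP-D3(BJ)/def2-SVP, are used for both kinds of energy, and the harmonic frequencies come from that level; lower means more negative or less positive, and a lower member is named only where the two differ by more than 1.0 kcal/mol; for both members the reaction energy is taken between the separate, relaxed molecules of the two sides, right-hand side less left-hand side; in the free energies the temperature is 298.15 K and each molecule is an ideal gas at 1 atm; where two molecules become one, the free motion of two is traded for vibration in one, and the entropy so lost puts the reaction energy in free energy above the electronic one.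

The hydrogen member's reaction energy in electronic energy amounts to -43.7 kcal/mol, the methyl member's to -41.2 kcal/mol; the difference comes to 2.5 kcal/mol, and the lower value belongs to the hydrogen member.

The hydrogen member has a reaction energy of -27.7 kcal/mol in free energy, the methyl member one of -24.2 kcal/mol, so that the hydrogen member lies 3.5 kcal/mol lower.

On paper, the methyl member's reaction forwards and the hydrogen member's backwards add up to an exchange, whose energy is the methyl member's reaction energy less the hydrogen member's.

As the kind of energy changes, the hydrogen member's reaction energy shifts by +16.0 kcal/mol, the methyl member's by +17.0 kcal/mol; that takes the difference from +2.5 kcal/mol to +3.5 kcal/mol: a change of 1.0 kcal/mol.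

For 100 counted pairs from 84 reactions of the class, a pair's difference changes by a median of 1.0 kcal/mol, against 16.9 kcal/mol for a reaction energy alone, both as sizes; in eight pairs out of ten the change is 1.6 kcal/mol or less; for the 82 pairs that can be ranked in electronic energy, the ranking in free energy is the same in 77, reversed in none and too close to call in 5; this pair is one of the pairs counted for the class.

Looking ahead to the next pair of this class, take the difference in free energy to be its value in electronic energy: within 1.6 kcal/mol of that value eight times out of ten; the lower member stays the lower in 77 of 82 pairs that can be ranked; single reaction energies are shifted at least twice as much, 16.9 kcal/mol against 1.0 kcal/mol in the median; the 1.6 kcal/mol reflects how the differences scatter, not how accurate the harmonic treatment is.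

The rule, applied to this pair, misses by 1.0 kcal/mol, within the 1.6 kcal/mol allowed; the ranking is the same both times: the hydrogen member lies lower in electronic energy and in free energy.

How often such an estimate holds was counted on some computed cases of the class; for further cases it may hold less often.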